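`C1CCC(C[S:1][O:6][CH2:4][C:9]#[CH:3])C1`

C3-S1 has to be made and C4-O6 has to be broken to get from left to right in `C1CCC(C[S:1][O:6][CH2:4][C:9]#[CH:3])C1>>C1CCC(C[S@:1]([CH:3]=[C:9]=[CH2:4])=[O:6])C1`. As drawn, from left to right, this step is a [2,3]-sigmatropic rearrangement of a propargylic sulfenate to an allenyl sulfoxide.

Take the left side atom by atom. S1 is a divalent sulfur with two neighbours: O6 and the methylene carbon that links it to a cyclopentane ring. That ring is saturated, has five carbons and carries this one side chain, and none of the bonds that change lies in the ring or in the link from the ring to S1. O6 is the bridge between S1 and C4. C4 is a methylene carbon with two hydrogens and no other substituent, and it is joined to C9, the inner carbon of the alkyne. C3, the outer alkyne carbon, carries one hydrogen and nothing else. C3 and S1 are not bonded on the left: they stand at the two ends of the chain S1, O6, C4, C9, C3.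

At the saddle point S1, O6, C4, C9 and C3 form a ring of five atoms.

Besides C3-S1 and C4-O6, three bonds change order. C3-C9 drops to a double bond from the triple bond of the alkyne. C9-C4 rises to a double bond. O6-S1 rises to a double bond.

What is new on the right is an allene joined to sulfur through C3. C3 bears S1 and its one hydrogen, C9 stands in the middle with no hydrogen, and C4 is a terminal methylene. S1 now bears O6, C3 and the side chain, and it is drawn as a stereocentre.

In this class one molecule passes through the saddle point; level, geometries and harmonic frequencies: B3LYP-D3(BJ)/def2-SVP, gas phase; both barriers count from the reactant at its lowest located minimum. Added here is the change in zero-point energy, the energy that a molecule's vibrations keep even at absolute zero. This reaction's barrier: 22.5 kcal/mol in electronic energy, 20.7 kcal/mol with zero-point energy; the correction is -1.8 kcal/mol. 66 reactions counted for the class: a median correction of -1.5 kcal/mol, four in five between -1.8 kcal/mol and -1.3 kcal/mol. What to try on a further reaction of the class: take off 1.5 kcal/mol, allow a margin of 0.3 kcal/mol; at least four cases in five stayed inside that. Here: 22.5 kcal/mol less 1.5 kcal/mol leaves 21.0 kcal/mol, against 20.7 kcal/mol computed: 0.3 kcal/mol apart, inside the margin.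

How often such an estimate holds was counted on some computed cases of the class; for further cases it may hold less often.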